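Let us put the two rings on the board: `CC(=O)[C:9]1=[CH:4][CH:6]=[CH:2][C@H:7]1[Si:8](C)(C)C` for the acetyl member and `C[Si:8](C)(C)[C@H:7]1[CH:2]=[CH:6][CH:4]=[C:9]1c1ccco1` for the 2-furyl member. Each is a five-membered carbon ring with a trimethylsilyl group on the saturated carbon C7. C7 has two ring neighbours, C2 and C9, and C9 carries the group we vary. That group therefore sits next to the carbon that gives up silicon, and it is an acetyl group in one member and a 2-furyl ring in the other. Now we draw the step for the acetyl case: `CC(=O)[C:9]1=[CH:4][CH:6]=[CH:2][C@H:7]1[Si:8](C)(C)C>>CC(=O)[C:9]1=[CH:7][C@H:2]([Si:8](C)(C)C)[CH:6]=[CH:4]1`. Si8-C2 forms and Si8-C7 breaks. Around the ring, C7-C9 rises to a double bond and C6-C4 rises to a double bond, while C2-C6 drops to a single bond and C4-C9 drops to a single bond.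

What could the group on C9 do to such a shift? The forecaster pictured silicon bridging C7 and C2 with a partial positive charge, and it thought the ring would carry the matching negative charge. The forecaster argued that direct conjugation through C9 would be weak for either group, and that the polar pull of the substituent would matter instead. It reasoned that an acetyl group would pull density out of that anion-like ring and should lower the barrier. A 2-furyl ring would be a mild donor and might slightly resist the charge. The forecaster concluded that the acetyl member would have the lower barrier and guessed a size for the gap.

What follows is electronic energy at ωB97M-V/def2-TZVP on geometries from B3LYP-D3(BJ)/def2-SVP in the gas phase wherever nothing else is named, with each barrier counted from the reactant at its lowest located minimum. The blind forecast that the acetyl member would have the lower barrier holds: the barrier in electronic energy above the reactant at its lowest located minimum at ωB97M-V/def2-TZVP//B3LYP-D3(BJ)/def2-SVP in the gas phase for the acetyl member, 12.1 kcal/mol, is lower than that for the 2-furyl member, 13.8 kcal/mol. On the size of the gap, the blind forecast of 1.5 kcal/mol for the gap by which the acetyl member would lie below the other, both barriers taken in electronic energy above the reactant at its lowest located minimum at ωB97M-V/def2-TZVP//B3LYP-D3(BJ)/def2-SVP in the gas phase, came out 0.2 kcal/mol too small, which counts as a hit. Set side by side, the barrier in electronic energy above the reactant at its lowest located minimum at ωB97M-V/def2-TZVP//B3LYP-D3(BJ)/def2-SVP in the gas phase of the acetyl member lies 1.7 kcal/mol below that of the 2-furyl member.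

Now we go to the transition states. The varied group stands on C9, and C9 is bonded to C7. The bond to ask about next is Si8-C7, and with it Si8-C2, the other bond to silicon. By bond order is meant the Wiberg bond order in the IAO basis, at B3LYP-D3(BJ)/def2-SVP. We measure the two silicon-carbon distances in the acetyl member: Si8-C2 at the transition state of the acetyl member, 2.21 Å, and Si8-C7, 2.24 Å, are about the same. We do the same for the 2-furyl member: Si8-C2 at the transition state of the 2-furyl member, 2.20 Å, and Si8-C7, 2.21 Å, are about the same. In that member, Si8-C7 and Si8-C2 are about equally far along at the transition state of the 2-furyl member. Across the pair, the two members are about the same in the Si8-C2 distance, the Si8-C7 distance, the share of its change in bond order that Si8-C2 has made and the share of its change in bond order that Si8-C7 has made, all at the transition state. As for the position along the path, the transition state is central in both members.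

Where does the step end? In the calculation, the reaction energy in electronic energy between the separate, relaxed molecules of the two sides at ωB97M-V/def2-TZVP//B3LYP-D3(BJ)/def2-SVP in the gas phase for the 2-furyl member, 1.1 kcal/mol, is lower than that for the acetyl member, 2.2 kcal/mol.

What do the two barriers look like at B3LYP-D3(BJ)/def2-SVP? There, the barrier in electronic energy above the reactant at its lowest located minimum at B3LYP-D3(BJ)/def2-SVP in the gas phase for the 2-furyl member, 15.4 kcal/mol, and that for the acetyl member, 14.6 kcal/mol, are about the same.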